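`C[C:8](C)=[S+:7][O-:2].FC(F)(F)c1ccc([C:9]#[CH:3])cc1`

Let us take this slowly and read the board. Two methyl groups sit on C8, and C8 is double-bonded to S7, which carries a formal positive charge; next to S7 stands O2, with a formal negative charge. In the other molecule C3 is the terminal carbon of the triple bond and carries its hydrogen, while C9 carries a benzene ring with a trifluoromethyl group in the para position. The step as drawn is `C[C:8](C)=[S+:7][O-:2].FC(F)(F)c1ccc([C:9]#[CH:3])cc1>>C[C:8]1(C)[S:7][O:2][C:9](c2ccc(C(F)(F)F)cc2)=[CH:3]1`.

Across the arrow, C8 and C3 are joined by a new bond, and O2 and C9 are joined by a new bond. Two bonds form, then, and the drawn product holds a ring of five atoms: C8, S7, O2, C9 and C3. C8-S7 drops to a single bond. C3-C9, a triple bond on the left, is a double bond on the right. C8 keeps both methyl groups, C9 keeps the benzene ring and C3 keeps its hydrogen. The step drawn here, read from left to right, is a 1,3-dipolar cycloaddition of a sulfine (a thiocarbonyl oxide) to an alkyne.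

Three things stay open for us. Where along the path does the transition state lie? How high does it stand? And do C8-C3 and O2-C9 change together, or one after the other?

To fix our terms as we walk the path: unless something else is named, an energy here is an electronic energy at B3LYP-D3(BJ)/def2-SVP in the gas phase, and a barrier is counted from the complex of the two partners. For the bonds, by bond order is meant the Wiberg bond order in the IAO basis.

We keep our eyes on two pairs of atoms, C8 with C3 and O2 with C9, and at each stop we read their distances and bond orders. At 3% of the stretch of the path in which the bonds change the electronic energy at B3LYP-D3(BJ)/def2-SVP in the gas phase is 13.9 kcal/mol above the complex of the two partners, with C8-C3 at 2.51 Å (bond order 0.08), O2-C9 at 2.69 Å (0.04).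

So where on this stretch is the saddle point? The transition state comes at 29% of the stretch of the path in which the bonds change, and judged by how far the bond changes have come, the transition state is early. Which of the two new bonds has come further there? At the transition state, C8-C3 is further along than O2-C9. And how high is this saddle point? The climb to it comes out as a barrier of 21.5 kcal/mol in electronic energy above the complex of the two partners at B3LYP-D3(BJ)/def2-SVP in the gas phase. Beside it stands a barrier of 28.9 kcal/mol in electronic energy above the complex of the two partners at ωB97M-V/def2-TZVP//B3LYP-D3(BJ)/def2-SVP in the gas phase.

Now we take the whole path in view. How many stages does it run in? The path runs in one stage. And what is the sequence of the two new bonds? Along the path C8-C3 changes before O2-C9. On the scale of the same stretch, C8-C3 is half changed at 33% of the stretch of the path in which the bonds change, and O2-C9 is half changed at 66% of that stretch.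

We go on beyond the saddle point and look once more at the same two pairs of atoms. At 52% of the stretch of the path in which the bonds change the electronic energy at B3LYP-D3(BJ)/def2-SVP in the gas phase is 12.5 kcal/mol above the complex of the two partners, with C8-C3 at 1.69 Å (bond order 0.82), O2-C9 at 2.28 Å (0.37). The point at 52% of that stretch is not the path's end: its energy stands 63.8 kcal/mol above the minimum at the product end of the path. The calculation gives a reaction energy in electronic energy between the minima at the two ends of the path at B3LYP-D3(BJ)/def2-SVP in the gas phase that comes to -51.3 kcal/mol. Oxidised sulfur needs a larger basis than def2-SVP. With the geometries unchanged, a better level, ωB97M-V/def2-TZVP, gives this step a reaction energy of -43.2 kcal/mol.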